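`CO[C:1](=O)[C@:3]1(C)[CH:6]=[CH:5][CH:8]=[C:4]1C(F)F`

Let us read the left side of the board first. The ester group sits on C3 through its carbonyl carbon C1, and C3 also carries a methyl group. Next to C3 stands the ring carbon C4, which carries the difluoromethyl group. The ring as drawn has five members and two double bonds. Here is the whole step, with its labels: `CO[C:1](=O)[C@:3]1(C)[CH:6]=[CH:5][CH:8]=[C:4]1C(F)F>>CO[C:1](=O)[C@:4]1(C(F)F)[C:3](C)=[CH:6][CH:5]=[CH:8]1`.

The step drawn here, read from left to right, is a [1,5]-sigmatropic shift of an acyl group around a cyclopentadiene ring.

We can read the changes from the drawing. One bond forms and one breaks: C1-C4 forms and C1-C3 breaks. Around the ring, C3-C6 and C5-C8 each rise to a double bond, while C4-C8 and C5-C6 each drop to a single bond.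

Now we ask what these structures promise, and we begin with the forecaster's reasoning. The forecaster reasoned that the ester group should migrate more easily than a plain alkyl group because its carbonyl oxygen could take up charge in a bridged arrangement. The forecaster expected the difluoromethyl group on C4 to raise the barrier a little and the methyl group on C3 to ease the departure of C1. The forecaster pictured C1 passing through a bridge roughly equidistant from C3 and C4. The forecaster concluded that C1-C3 and C1-C4 would change together. The forecaster reasoned that two closely related ring isomers should lie close in energy, so the transition state should be central. The forecaster also expected a single continuous stage through one transition state.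

Before we walk the path, we fix our terms. For the energies, barriers are counted from the minimum at the reactant end of the path; unless something else is named they are given in electronic energy, in the gas phase, at B3LYP-D3(BJ)/def2-SVP. For the bonds, bond orders are Wiberg bond orders in the IAO basis and charges are IAO charges.

We keep our eyes on C1 and its two contacts, C3 and C4: 51% into the stretch of the path in which the bonds change, the electronic energy at B3LYP-D3(BJ)/def2-SVP in the gas phase stands at 28.1 kcal/mol above the minimum at the reactant end of the path; C1-C4 is 1.91 Å long (bond order 0.34), C1-C3 is 1.80 Å long (0.57).

Where does the transition state lie? The transition state comes at 57% of the stretch of the path in which the bonds change. The blind forecast that the transition state would be central holds: the two forming and breaking bonds have made 51% of their change in bond order at the transition state, on average: by that measure (under 40% early, over 60% late) it is central; where it lies on the way, in per cent of the stretch, is another measure.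

Now the height. The climb comes out as a barrier of 31.6 kcal/mol in electronic energy above the minimum at the reactant end of the path at ωB97M-V/def2-TZVP//B3LYP-D3(BJ)/def2-SVP in the gas phase. Beside it stands a barrier of 29.3 kcal/mol in electronic energy above the minimum at the reactant end of the path at B3LYP-D3(BJ)/def2-SVP in the gas phase. The blind forecast of 27.0 kcal/mol for the barrier in electronic energy above the minimum at the reactant end of the path at B3LYP-D3(BJ)/def2-SVP in the gas phase lies 2.3 kcal/mol under the calculated value.

Do C1-C3 and C1-C4 change together, or one after the other? C1-C3 and C1-C4 are about equally far along at the transition state. The blind forecast that the two bonds would change together along the path holds: along the path C1-C3 and C1-C4 change together.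

We go on along the path and return to C1-C4 and C1-C3: 75% into the stretch of the path in which the bonds change, the electronic energy at B3LYP-D3(BJ)/def2-SVP in the gas phase stands at 21.3 kcal/mol above the minimum at the reactant end of the path; C1-C4 is 1.68 Å long (bond order 0.75), C1-C3 is 2.05 Å long (0.17).

At 75% of that stretch the path is not yet at its end: the energy there lies 21.9 kcal/mol above the minimum at the product end of the path. The step has a reaction energy in electronic energy between the minima at the two ends of the path at B3LYP-D3(BJ)/def2-SVP in the gas phase that comes to -0.6 kcal/mol. The blind forecast that the path would run in one stage holds: the path runs in one stage.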